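A forecaster given this step saw the structures, the bonds that change, the level, the medium and what was asked, and it saw no number of the calculation. Energies, lengths and charges all lay outside its view. The step as drawn is `FC(F)(F)S[B:2](SC(F)(F)F)[C@H:4]1[CH:3]=[CH:5][CH:6]=[CH:9]1>>FC(F)(F)S[B:2](SC(F)(F)F)[C@@H:3]1[CH:4]=[CH:9][CH:6]=[CH:5]1`. Each side shows a five-membered carbon ring that bears a boron atom with two trifluoromethylthio groups. In the reactant B2 is bonded to C4, which also carries one hydrogen, and the ring double bonds are drawn at C3-C5 and C6-C9. In the product B2 is bonded to C3, which also carries one hydrogen, and the ring double bonds are drawn at C4-C9 and C5-C6. Read across the arrow, B2-C3 forms and B2-C4 breaks. C4-C9 and C5-C6 rise to double bonds, while C3-C5 and C6-C9 drop to single bonds.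

As drawn, from left to right, this step is a [1,5]-sigmatropic shift of a boryl group around a cyclopentadiene ring. The molecules on the two sides of this step are the same, though atoms have changed places: the step is degenerate.

The forecaster pictured the boron bridging C3 and C4 at the transition state. It reasoned that the empty p orbital on boron would make the shift easy. The forecaster argued that this orbital would accept electron density from the ring while the old bond loosened. The forecaster expected the incipient bridging bond to repay the cost of breaking the old one. It judged that the two trifluoromethyl groups would keep the boron Lewis acidic. The sulfur lone pairs might donate into the empty orbital, but that donation should be weak. It concluded that the bridged transition state should be easy to reach. From this weighing the forecaster inferred a figure for the barrier. The forecaster assumed that each partial boron-carbon bond would be stretched beyond a normal single bond. It reasoned that the two lengths should be identical by symmetry. The forecaster reasoned that the midpoint of a degenerate rearrangement should be a central transition state.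

The search for the saddle point ends at a structure with a single imaginary frequency of 149i cm-1. Energies are given in electronic energy at ωB97M-V/def2-TZVP//B3LYP-D3(BJ)/def2-SVP in the gas phase, unless something else is named, and a barrier is counted from the minimum at the reactant end of the path. The two minima are separated by a reaction energy of 0.0 kcal/mol in electronic energy between the minima at the two ends of the path at ωB97M-V/def2-TZVP//B3LYP-D3(BJ)/def2-SVP in the gas phase. How high is the climb between them? The barrier in electronic energy above the minimum at the reactant end of the path in the gas phase, always with the saddle point and the minima on both sides as optimised at B3LYP-D3(BJ)/def2-SVP, comes to 8.4 kcal/mol at B3LYP-D3(BJ)/def2-SVP, 9.9 kcal/mol at B3LYP/6-31G(d), 4.9 kcal/mol at PBE0-D3(BJ)/def2-SVP, 8.6 kcal/mol at ωB97X-D/6-311+G(d,p) and 9.0 kcal/mol at ωB97M-V/def2-TZVP. The blind forecast of 11.0 kcal/mol for the barrier in electronic energy above the minimum at the reactant end of the path at ωB97M-V/def2-TZVP//B3LYP-D3(BJ)/def2-SVP in the gas phase came out 2.0 kcal/mol too high, which counts as a hit.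

The geometry comes next, beginning with the bond that breaks. The calculation has B2-C4 at 1.59 Å at the reactant end of the path, and the saddle point has B2-C4 at 1.75 Å at the transition state. The forecast of 1.88 Å for B2-C4 came out 0.13 Å too long, which counts as a hit. Now the bond that forms. The optimised saddle point has B2-C3 at 1.71 Å, and the other end of the path has B2-C3 at 1.59 Å at the product end of the path. The blind forecast of 1.88 Å for B2-C3 at the transition state came out 0.17 Å too long. B2-C3 at the transition state, 1.71 Å, is shorter than B2-C4, 1.75 Å.

By bond order is meant the Wiberg bond order in the IAO basis, by charge the IAO charge, at B3LYP-D3(BJ)/def2-SVP. What are the orders of the two boron-carbon bonds at the saddle point? The computed structure carries a bond order of 0.62 for B2-C3 at the transition state, next to a bond order of 0.58 for B2-C4. What do the ring bonds look like at that point? Two of them appear with a bond order of 1.26 for C4-C9 and a bond order of 1.47 for C5-C6. The other two appear with a bond order of 1.23 for C3-C5 and a bond order of 1.44 for C6-C9.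

Which charges do the three atoms at the centre of the shift carry? For the carbon that loses the boron, the calculation has C4 with a charge of -0.24 e at the reactant end of the path, then C4 with a charge of -0.19 e at the transition state. For the carbon that receives it, the values are C3 with a charge of -0.14 e at the reactant end of the path, then C3 with a charge of -0.20 e at the transition state. The boron itself appears as B2 with a charge of -0.03 e at the reactant end of the path, then B2 with a charge of -0.04 e at the transition state.

What does the motion across the saddle look like? Of the stretching of the two forming and breaking bonds in the imaginary mode, B2-C4 makes up 56%. How far have the two bonds come at this point? B2-C3 stands at 63% of its change in bond order at the transition state. B2-C4 stands at 40% of its change in bond order. At the transition state, B2-C3 is further along than B2-C4. The two forming and breaking bonds have made 51% of their change in bond order on average at the transition state, and the structure has a synchronicity of 0.78 at the transition state. As to the position of the saddle point on the path, the blind forecast that the transition state would be central holds: the transition state is central.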